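The alkene `[CH2:2]=[C:3](C)C` carries two methyl groups on C3, while C2 is a methylene end. In `[O:8]=[C:7]([O:10][OH:5])c1cc(F)cc(F)c1` the carbon C7 stands on a ring with two fluorines, both meta to C7. C7 also bears the carbonyl oxygen O8 and the oxygen O10, and O10 is joined to the terminal oxygen O5, which carries H5. With its labels, the step is drawn as `C[C:3](C)=[CH2:2].Fc1cc(F)cc([C:7](=[O:8])[O:10][OH:5])c1>>C[C:3]1(C)[CH2:2][O:5]1.Fc1cc(F)cc([C:7]([OH:8])=[O:10])c1`. The step drawn here, read from left to right, is an epoxidation of an alkene by a peracid (the Prilezhaev reaction).

Reading across the arrow, the bonds C2-O5, C3-O5 and H5-O8 form, while O5-H5 and O5-O10 break. As drawn, C2-C3 drops to a single bond, C7-O8 drops to a single bond and O10-C7 rises to a double bond.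

The forecaster reasoned that the two methyl groups on C3 should make the double bond nucleophilic and lower the barrier. The forecaster argued that the two fluorines should make the peracid oxygen more electrophilic, and that this too would lower it. The forecaster expected the carbon-oxygen bonds to begin forming first, while H5 would stay on O5. The forecaster pictured the shift of H5 as a late event, so C2-O5 should change earlier than O5-H5. The forecaster judged that the exothermicity and the nucleophilic alkene should place the transition state early. The forecaster reasoned that H5 should hop only after the saddle point; it concluded that a single transition state would carry a path in two stages.

Following the path requires a convention for its numbers. Unless the sentence names something else, read every energy as electronic energy at B3LYP-D3(BJ)/def2-SVP in the gas phase and every barrier as measured from the complex of the two partners. Charges are IAO charges and bond orders are Wiberg bond orders in the IAO basis.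

The atom to watch is O5, with its contacts to C2, C3 and O10. The point at 4% of the stretch of the path in which the bonds change has an electronic energy at B3LYP-D3(BJ)/def2-SVP in the gas phase of 8.9 kcal/mol above the complex of the two partners, with 2.42 Å for C2-O5 (bond order 0.07), 2.43 Å for C3-O5 (0.05), 1.74 Å for H5-O8 (0.10), 0.99 Å for O5-H5 (0.75), 1.51 Å for O5-O10 (0.88).

Where does the transition state lie? The transition state comes at 35% of the stretch of the path in which the bonds change. The blind forecast that the transition state would be early holds: judged by how far the bond changes have come at the transition state, 25% on average (under 40% early, over 60% late), the transition state is early; the per cent of the stretch says where it lies on the way, which is another measure.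

For the height of this saddle point, the calculation gives a barrier of 23.8 kcal/mol at ωB97M-V/def2-TZVP//B3LYP-D3(BJ)/def2-SVP in the gas phase, in electronic energy, above the complex of the two partners. The path's own profile has a barrier of 15.7 kcal/mol at B3LYP-D3(BJ)/def2-SVP in the gas phase, in electronic energy, above the complex of the two partners. The blind forecast of 13.0 kcal/mol for the barrier in electronic energy above the complex of the two partners at B3LYP-D3(BJ)/def2-SVP in the gas phase turned out 2.7 kcal/mol too low.

At the next point the bond to read is O5-O10. The point at 51% of the stretch of the path in which the bonds change has an electronic energy at B3LYP-D3(BJ)/def2-SVP in the gas phase of 13.1 kcal/mol above the complex of the two partners, with 1.92 Å for C2-O5 (bond order 0.50), 2.00 Å for C3-O5 (0.37), 1.61 Å for H5-O8 (0.18), 1.03 Å for O5-H5 (0.69), 1.96 Å for O5-O10 (0.34). At 51% of that stretch the path is not yet at its end: the energy there lies 71.4 kcal/mol above the minimum at the product end of the path. The calculation gives a -58.3 kcal/mol reaction energy at B3LYP-D3(BJ)/def2-SVP in the gas phase, in electronic energy, between the minima at the two ends of the path.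

Do the bonds change together or one after the other? The blind forecast that C2-O5 would change before O5-H5 along the path holds: along the path O5-H5 lags behind C2-O5. In the calculation, C2-O5 is half changed at 49% of the stretch of the path in which the bonds change, and O5-H5 is half changed at 87% of that stretch. For H5, along the path H5-O8 and O5-H5 change together. The blind forecast that the path would run in two stages does not hold: the path runs in one stage.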